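`N/[CH:1]=[C:7](\N)N[CH:6]=O`

At the saddle point of this step the bonds change in a ring of four reacting atoms, C1, C7, C6 and H6: `N/[CH:1]=[C:7](\N)N[CH:6]=O>>N[CH2:1][C:7]1(N)N[C:6]1=O`. The steps of one class all share one pattern of changing bonds between the same elements; in this step a carbon-carbon bond forms, a carbon-hydrogen bond forms, a carbon-hydrogen bond breaks and a carbon-carbon double bond becomes a single bond; the members are steps that start from one molecule, taken from a public data set and computed anew. Membership goes by the changing bonds and by which of them share an atom, not by what else the molecule bears; the largest member has 9 non-hydrogen atoms.

The reactant `N/[CH:1]=[C:7](\N)N[CH:6]=O` is an open-chain molecule built on the carbon-carbon double bond C7-C1. C1 carries one hydrogen and an amino group. C7 carries a second amino group and the nitrogen of a formamide unit. This nitrogen bears one hydrogen and links C7 to the formyl carbon C6. C6 holds the carbonyl oxygen and H6, its one hydrogen. As drawn, C7 and C6 are separated by that nitrogen alone, and C1 and H6 by three atoms. In the step, C6-H6 breaks and C1-H6 forms. C7-C6 forms as well, and C7-C1 drops to a single bond. The product `N[CH2:1][C:7]1(N)N[C:6]1=O` contains a new three-membered ring of C7, the nitrogen and C6, with the carbonyl group at C6. C6 now bears C7 in the place of H6. C7 now bears four non-hydrogen neighbours: the amino group, the ring nitrogen, C6 and C1. C1 is now a methylene carbon, with the former H6 as its second hydrogen.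

In this class one molecule passes through the saddle point; its barriers here are measured from the minimum at the reactant end of the path, at B3LYP-D3(BJ)/def2-SVP, gas phase, on that level's own geometries and harmonic frequencies. The zero-point energy is the vibrational energy left at absolute zero; the saddle point's share less the starting point's is added to the electronic barrier. In electronic energy the barrier is 91.4 kcal/mol, with zero-point energy 87.7 kcal/mol: this step's correction comes to -3.7 kcal/mol. In the 53 steps counted for this class the median correction is -3.5 kcal/mol, four in five from -4.1 kcal/mol to -2.7 kcal/mol; this step's correction lies inside that range. To estimate a further step of this class, take 3.5 kcal/mol off its electronic barrier and expect to be within 0.8 kcal/mol, as for at least four in five counted steps. For this step the median correction gives 87.9 kcal/mol, the computed barrier 87.7 kcal/mol: a gap of 0.2 kcal/mol, inside the margin.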